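`[CH:2]#[N+:1][NH-:5].C[C:9]#[C:8]c1ccc(Cl)cc1`

Note to self: keep one ring in view. Five atoms make up the ring in which the bonds change: N1, C2, C8, C9 and N5. The step as drawn: `[CH:2]#[N+:1][NH-:5].C[C:9]#[C:8]c1ccc(Cl)cc1>>C[c:9]1[nH:5][n:1][cH:2][c:8]1-c1ccc(Cl)cc1`. As drawn, from left to right, this step is a 1,3-dipolar cycloaddition of a nitrile imine to an alkyne.

Read the left side carefully. C2 carries one hydrogen and a triple bond to N1. N1 bears the formal plus charge, and N5 bears the formal minus charge and one hydrogen. In the other molecule, C8 and C9 are the two alkyne carbons: C8 holds the chlorophenyl ring and C9 the methyl group. Two bonds form, C2-C8 and N5-C9. The right side is a five-membered ring with its two nitrogens adjacent, and the formal charges are gone. C2 keeps its hydrogen, N5 keeps its hydrogen, and the methyl group and the chlorophenyl ring stay on their carbons.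

So, what to pin down? How high is the saddle point on the way to that ring? Does that height stay put when only the method of evaluating the energy changes on the same structures? And how much energy separates the two ends of the path?

Conventions next: what follows is electronic energy at ωB97M-V/def2-TZVP on geometries from B3LYP-D3(BJ)/def2-SVP in the gas phase, with each barrier counted from the separated molecules, wherever nothing else is named. The calculation gives the step an 11.1 kcal/mol barrier above the separated molecules, in electronic energy at ωB97M-V/def2-TZVP//B3LYP-D3(BJ)/def2-SVP in the gas phase.

Now keep the geometries and swap the level. The barrier in electronic energy above the separated molecules in the gas phase, always with the saddle point and the minima on both sides as optimised at B3LYP-D3(BJ)/def2-SVP, comes to 8.5 kcal/mol at B3LYP-D3(BJ)/def2-SVP, 8.0 kcal/mol at PBE0-D3(BJ)/def2-SVP, 11.5 kcal/mol at ωB97X-D/6-311+G(d,p), 13.4 kcal/mol at ωB97X-D/def2-TZVP and 11.1 kcal/mol at ωB97M-V/def2-TZVP. Each of the next comparisons starts from the level of the geometry itself. For the first one, going from B3LYP-D3(BJ)/def2-SVP to PBE0-D3(BJ)/def2-SVP//B3LYP-D3(BJ)/def2-SVP, in electronic energy in the gas phase, moves the barrier, counted from the separated molecules, by 0.5 kcal/mol: the two values count as about the same. For the second, going from B3LYP-D3(BJ)/def2-SVP to ωB97X-D/6-311+G(d,p)//B3LYP-D3(BJ)/def2-SVP, in electronic energy in the gas phase, raises the barrier, counted from the separated molecules, by 3.0 kcal/mol. For the third, going from B3LYP-D3(BJ)/def2-SVP to ωB97X-D/def2-TZVP//B3LYP-D3(BJ)/def2-SVP, in electronic energy in the gas phase, raises the barrier, counted from the separated molecules, by 4.9 kcal/mol.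

Where does the step lead? The ring closes, and both ends of the path are minima. This step has a reaction energy that comes to -100.5 kcal/mol between the minima at the two ends of the path, in electronic energy at B3LYP-D3(BJ)/def2-SVP in the gas phase. The path shows a reaction energy that comes to -104.6 kcal/mol between the minima at the two ends of the path, in electronic energy at ωB97M-V/def2-TZVP//B3LYP-D3(BJ)/def2-SVP in the gas phase.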